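`FC(F)(F)c1ccc([N:5]=[N+:7]=[N-:6])cc1.CC(=O)O[CH:9]=[CH2:3]>>CC(=O)O[C@H:9]1[N:5](c2ccc(C(F)(F)F)cc2)[N:7]=[N:6][CH2:3]1`

`FC(F)(F)c1ccc([N:5]=[N+:7]=[N-:6])cc1.C[CH:9]=[CH2:3]>>C[C@@H:9]1[N:5](c2ccc(C(F)(F)F)cc2)[N:7]=[N:6][CH2:3]1`

The two reactions drawn here belong to one class: read from left to right, each is a 1,3-dipolar cycloaddition of an azide to an alkene.

The single change between the two structures is the group on C9: an acetoxy group, bonded to C9 through its ester oxygen, in the acetoxy member, and a methyl group in the methyl member. The alkene is vinyl acetate in the acetoxy member and propene in the methyl member. In both, C9 carries one hydrogen and is double-bonded to C3, a methylene end. The other molecule is the same in both members: an aryl azide, a benzene ring with a trifluoromethyl group para to a chain of three nitrogen atoms. N5 is bonded to the ring, N7 is the middle nitrogen with a formal positive charge, and N6 is the terminal nitrogen with a formal negative charge. Two bonds form: N5-C9 and N6-C3. No bond breaks. C9-C3 drops to a single bond, and N5-N7 drops to a single bond. The varied group sits directly on an atom that gains a bond: C9, which receives N5. Each product is a triazoline, a five-membered ring running C9, N5, N7, N6, C3 and back to C9, with a double bond between N7 and N6. The aryl ring stands on N5, next to C9, which holds the acetoxy group in one product and the methyl group in the other.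

Either member's barrier starts from the separated molecules; which barrier is the lower is said only for gaps over 1.0 kcal/mol; the kind of energy and the medium stay the same throughout: electronic energy, in the gas phase; the geometries come from B3LYP-D3(BJ)/def2-SVP for both levels.

The barriers at B3LYP-D3(BJ)/def2-SVP are 9.9 kcal/mol for the acetoxy member and 12.2 kcal/mol for the methyl member, a gap of 2.3 kcal/mol with the acetoxy member as the lower.

At B3LYP-D3(BJ)/def2-TZVP one finds a barrier of 14.4 kcal/mol for the acetoxy member and of 15.6 kcal/mol for the methyl member: the two lie 1.2 kcal/mol apart, and the acetoxy member has the lower barrier.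

The barriers move by +4.5 kcal/mol for the acetoxy member and by +3.4 kcal/mol for the methyl member between B3LYP-D3(BJ)/def2-SVP and B3LYP-D3(BJ)/def2-TZVP; taken as the methyl member's barrier less the acetoxy member's, the gap is +2.3 kcal/mol at B3LYP-D3(BJ)/def2-SVP and +1.2 kcal/mol at B3LYP-D3(BJ)/def2-TZVP, a move of 1.1 kcal/mol.

Among 490 counted pairs that 505 reactions of the class form, 4.1 kcal/mol is the median size of a barrier's move and 0.5 kcal/mol that of a gap's; eight of ten gaps move by 1.0 kcal/mol or less; where the gap is called at B3LYP-D3(BJ)/def2-SVP, in 278 pairs, the order holds at B3LYP-D3(BJ)/def2-TZVP in 234, turns in none and is too close to call in 44; this pair is among those counted.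

For a further pair of this class, the gap at B3LYP-D3(BJ)/def2-SVP stands for the gap at B3LYP-D3(BJ)/def2-TZVP, give or take 1.0 kcal/mol in eight cases of ten; a single barrier is another matter: its median move, 4.1 kcal/mol, is at least twice the gap's, 0.5 kcal/mol; none of these numbers says how accurate either level is.

For this pair the gap's move is 1.1 kcal/mol: beyond the 1.0 kcal/mol that covers eight cases of ten; and the order stands: the lower barrier is the acetoxy member's at B3LYP-D3(BJ)/def2-SVP and at B3LYP-D3(BJ)/def2-TZVP.

How often such an estimate holds was counted on some computed cases of the class; for further cases it may hold less often.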